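Which bonds must be made and which must give way in `CC[CH:5]=[C:7]=O.CC(C)[CH:3]=[O:6]>>CC[C@H:5]1[C:7](=O)[O:6][C@@H:3]1C(C)C`, with C5, C7, C3 and O6 as the reacting atoms? As drawn, from left to right, this step is a [2+2] cycloaddition of a ketene with a carbonyl compound to a beta-lactone.

What are the two molecules on the left? The ketene `CC[CH:5]=[C:7]=O` has C5 doubly bonded to C7, and C7 doubly bonded to its oxygen. C5 carries an ethyl group and one hydrogen, and C7 carries no hydrogen. The carbonyl compound `CC(C)[CH:3]=[O:6]` is an aldehyde: C3 is doubly bonded to O6 and carries one hydrogen and an isopropyl group.

What stands on the right? The beta-lactone `CC[C@H:5]1[C:7](=O)[O:6][C@@H:3]1C(C)C` is one molecule with a four-membered ring of C5, C7, O6 and C3. C7 is the carbonyl carbon of the ring, with its oxygen outside the ring, and O6 is the ring oxygen. C5 bears the ethyl group and a hydrogen, C3 bears the isopropyl group and a hydrogen, and the drawing fixes the configuration at each of these two stereocentres.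

Which bonds are new, and which are gone? C5-C3 forms as a new carbon-carbon bond, and C7-O6 forms as a new carbon-oxygen bond. No atom leaves its partner: C5-C7 drops to a single bond, and C3-O6 drops to a single bond.

Reaction energies are differences between the separate, relaxed molecules of the two sides; only the level of the energy changes: the geometries are those of B3LYP-D3(BJ)/def2-SVP; all energies are electronic energies in the gas phase. The reaction energy of this step is -34.8 kcal/mol at B3LYP-D3(BJ)/def2-SVP, -28.6 kcal/mol at B3LYP-D3(BJ)/def2-TZVP; the shift is +6.2 kcal/mol. Over 383 counted steps of this class, the median shift is +6.3 kcal/mol and eight of ten fall between +5.4 kcal/mol and +7.4 kcal/mol; this step is among those counted and lies inside that span. As to a further step of the class, its reaction energy at B3LYP-D3(BJ)/def2-SVP plus 6.3 kcal/mol stands for the one at B3LYP-D3(BJ)/def2-TZVP, allowing 1.1 kcal/mol, as far as that span reaches from the median; that margin is on the change of level alone. Worked on this step, -34.8 kcal/mol plus 6.3 kcal/mol makes -28.5 kcal/mol; the calculation at B3LYP-D3(BJ)/def2-TZVP has -28.6 kcal/mol, a gap of 0.1 kcal/mol, inside the margin. This step's reaction energy is better taken from ωB97M-V/def2-TZVP, which on the same geometries gives -35.7 kcal/mol.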